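Let us start with what is drawn on the board. We have the nitroso compound `CN=O` and the acid `CC(=O)O`, and the whole step reads `C[N:1]=[O:9].C[C:6](=O)[OH:7]>>C[N:1]([O:9][C:6](C)=O)[OH:7]`. N1 carries a methyl group and is doubly bonded to O9. C6 carries a methyl group, a carbonyl oxygen and the hydroxyl oxygen O7, and O7 keeps its hydrogen on both sides of the arrow. In the product `C[C:6](=O)[O:9][N:1](C)[OH:7]` the acetyl carbon hangs on O9, and the hydroxyl group sits on N1. So N1-O7 forms, O9-C6 forms and C6-O7 breaks, while N1-O9 drops to a single bond. The reacting atoms N1, O9, C6 and O7 close a ring of four atoms at the transition state.

What would one make of this with the structures alone? The forecaster reasoned that a lone pair on the nitroso oxygen would attack the carbonyl carbon. It thought the acid carbon only a moderate electrophile and the nitroso oxygen a weak nucleophile, so that this attack should already cost energy. The forecaster argued that nitrogen would turn short of electrons once the oxygen had engaged carbon, and that this would pull the hydroxyl oxygen across. So O9-C6 was expected to change before N1-O7. The forecaster pictured two stages, a closing of oxygen on carbon and then the swap of the hydroxyl oxygen. With heavy-atom bonds rearranging throughout, the transition state was expected to be late. The four-centre motion, with no proton to help, should be costly in the forecaster's view.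

Now we walk the path, and we need our conventions: the level is B3LYP-D3(BJ)/def2-SVP in the gas phase and the energies are given in electronic energy, unless something else is named; a barrier is counted from the complex of the two partners. Also, bond orders are Wiberg bond orders in the IAO basis and charges are IAO charges.

We look at the reactant end of the stretch and ask where the four ring atoms stand: at 1% of the stretch of the path in which the bonds change the electronic energy at B3LYP-D3(BJ)/def2-SVP in the gas phase is 20.7 kcal/mol above the complex of the two partners, with N1-O7 at 2.23 Å (bond order 0.04), O9-C6 at 2.24 Å (0.04), C6-O7 at 1.39 Å (1.00).

Next we want the top of the hill. For the climb the calculation gives a barrier of 63.3 kcal/mol in electronic energy above the complex of the two partners at B3LYP-D3(BJ)/def2-SVP in the gas phase. Beside it stands a barrier of 66.1 kcal/mol in electronic energy above the complex of the two partners at ωB97M-V/def2-TZVP//B3LYP-D3(BJ)/def2-SVP in the gas phase. On the height, the blind forecast of 40.0 kcal/mol for the barrier in electronic energy above the complex of the two partners at B3LYP-D3(BJ)/def2-SVP in the gas phase lies 23.3 kcal/mol under the calculated value.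

Where on the stretch does that top lie? In the computed path the transition state lies at 41% of the stretch of the path in which the bonds change. As to its position, the blind forecast that the transition state would be late does not hold: judged by how far the bond changes have come, the transition state is central.

Past the top we keep our eyes on the same three contacts around the ring. Toward the product side, at 74% of the stretch of the path in which the bonds change the electronic energy at B3LYP-D3(BJ)/def2-SVP in the gas phase is 38.2 kcal/mol above the complex of the two partners, with N1-O7 at 1.46 Å (bond order 0.95), O9-C6 at 1.46 Å (0.86), C6-O7 at 2.14 Å (0.08).

How are the changes spread along the stretch? In the calculation C6-O7 is half changed at 36% of the stretch of the path in which the bonds change, and N1-O7 is half changed at 40% of that stretch. For the remaining bond, O9-C6 is half changed at 50% of that stretch. The blind forecast that O9-C6 would change before N1-O7 along the path has the numbers leaning against it: they put N1-O7 ahead, though not by enough on every measure for a firm call.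

That leaves the shape of the profile, where the forecast that the path would run in two stages does not hold: the path has a single stage.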